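Note to self on this fork. Both paths start from the same two molecules, the diazo compound `CC[CH:9]=[N+:8]=[N-:1]` and the alkyne `C[C:2]#[C:5]CO`, and both close a five-membered ring. What differs is which alkyne carbon goes to which end of the diazo unit. C9 carries the ethyl group and one hydrogen, and N1 is the terminal nitrogen. C2 carries the methyl group and C5 carries the hydroxymethyl group. Worth keeping straight: the labels stay with the atoms. The methyl-bearing carbon is C2 on both paths.

Path 1 is drawn as `CC[CH:9]=[N+:8]=[N-:1].C[C:2]#[C:5]CO>>CC[C@H:9]1[N:8]=[N:1][C:5](CO)=[C:2]1C`. Here C9-C2 forms and N1-C5 forms. Going round the new ring, the atoms run C9, N8, N1, C5, C2, with the methyl-bearing carbon next to C9 and the hydroxymethyl-bearing carbon next to N1.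

Path 2 is drawn as `CC[CH:9]=[N+:8]=[N-:1].C[C:2]#[C:5]CO>>CC[C@H:9]1[N:8]=[N:1][C:2](C)=[C:5]1CO`. Here the pairing is swapped: C9-C5 forms and N1-C2 forms. The ring now runs C9, N8, N1, C2, C5, with the hydroxymethyl-bearing carbon next to C9. On both paths C9-N8 drops to a single bond, and the triple bond between C2 and C5 ends up as a ring double bond. The two products differ in where the methyl and hydroxymethyl groups stand on the ring. The hydroxyl oxygen and the ethyl chain take part in neither new bond.

For what comes next, the bond orders are of Wiberg's kind, in the IAO basis, at B3LYP-D3(BJ)/def2-SVP. Open questions: how far have the new bonds come at each transition state? How high is each barrier? Where do the two products lie in energy?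

On both paths the reacting atoms form a ring of five atoms at the transition state. Take path 1, with its two new bonds. C9-C2 has made 30% of its change in bond order at the transition state of path 1, and N1-C5 has made 21% of its change in bond order. Now path 2, with the other pairing. C9-C5 has made 28% of its change in bond order at the transition state of path 2, and N1-C2 has made 22% of its change in bond order. Setting the two saddle points side by side, the two paths are about the same in the mean share of their change in bond order that the two forming bonds have made and the synchronicity, all at the transition state. As for their place along the path, the transition state is early in both paths.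

Next, the height of each saddle point. Unless something else is named, an energy here is an electronic energy at ωB97M-V/def2-TZVP on geometries from B3LYP-D3(BJ)/def2-SVP in the gas phase and a barrier is counted from the separated molecules. In the calculation, the barrier in electronic energy above the separated molecules at ωB97M-V/def2-TZVP//B3LYP-D3(BJ)/def2-SVP in the gas phase on path 2, 14.3 kcal/mol, and that on path 1, 15.0 kcal/mol, are about the same. For the gap between the two saddle points, the barrier in electronic energy above the separated molecules at ωB97M-V/def2-TZVP//B3LYP-D3(BJ)/def2-SVP in the gas phase of path 1 and that of path 2 lie 0.7 kcal/mol apart, which counts as about the same. On the pairing itself, path 2 and path 1 lie too close to name a winner.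

The products are a separate question from the barriers, and here the two ring isomers get their own comparison. The calculation has it that the reaction energy in electronic energy between the separate, relaxed molecules of the two sides at ωB97M-V/def2-TZVP//B3LYP-D3(BJ)/def2-SVP in the gas phase on path 1, -60.2 kcal/mol, is lower than that on path 2, -59.0 kcal/mol. A last look at the same two saddle points: the barrier in electronic energy above the separated molecules at B3LYP-D3(BJ)/def2-SVP in the gas phase on path 2, 11.0 kcal/mol, and that on path 1, 11.0 kcal/mol, are about the same.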